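The forecaster had the drawn structures, the bonds that change, the level, the medium and the question. It had no number from the calculation: no energy, no length, no bond order. I start where it started, with the step as drawn: `CC[C:6]1=[CH:9][C@@:3](C)([C:5](C)=O)[CH:1]=[CH:2]1>>CC[C:6]1=[CH:2][CH:1]=[C:3](C)[C@@H:9]1[C:5](C)=O`. The step drawn here, read from left to right, is a [1,5]-sigmatropic shift of an acyl group around a cyclopentadiene ring.

I read the left side. The ring has five carbons. C3 is its saturated carbon. C3 bears a methyl group and the acetyl group, joined through the carbonyl carbon C5. C6 bears the ethyl group. C6 is double-bonded to C9, and C1 is double-bonded to C2.

Now the right side. C5 sits on C9, and C9 also bears a hydrogen. C3 keeps its methyl group. So C5-C3 breaks and C5-C9 forms. C9 and C3 are neighbours in the ring, so the acetyl group moves by one position. The double bonds move with it. C3-C1 rises to a double bond, and so does C6-C2. C9-C6 drops to a single bond, and so does C2-C1. That is all the drawing gives me.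

Next comes what the forecaster made of it. The forecaster reasoned that the carbonyl carbon C5 could use its empty pi orbital to reach C3 and C9 at once. It expected a delocalized bridged structure at the top of the path. It expected the shift to cost much less than the shift of an alkyl group or a hydrogen. It guessed a figure for the barrier from that reasoning. The forecaster argued that the two termini were chemically similar ring carbons. It expected a bridging shift between such termini to be central at the transition state. It guessed a length for each partial bond. It expected the breaking bond C5-C3 to be a little shorter than the forming bond C5-C9.

I turn to the calculation now and take one question at a time. What kind of point sits between the two ends? The saddle point has a single imaginary frequency of 521i cm-1. The path runs in one stage.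

How high is the climb? The setting, unless another is named: free energy (harmonic, 1 atm), B3LYP-D3(BJ)/def2-SVP, the gas phase, with a barrier measured from the reactant at its lowest located minimum. The calculation gives a 19.6 kcal/mol barrier above the reactant at its lowest located minimum, in free energy (harmonic, 1 atm) at B3LYP-D3(BJ)/def2-SVP in the gas phase. The blind forecast of 20.0 kcal/mol for the barrier in free energy (harmonic, 1 atm) above the reactant at its lowest located minimum at B3LYP-D3(BJ)/def2-SVP in the gas phase turned out 0.4 kcal/mol too high, which counts as a hit. For the step as a whole I note a reaction energy that comes to -3.8 kcal/mol between the reactant and the product, each at its lowest located minimum, in free energy (harmonic, 1 atm) at B3LYP-D3(BJ)/def2-SVP in the gas phase.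

Now the saddle point itself, bond by bond. The bond orders are of Wiberg's kind, in the IAO basis and the charges are IAO charges. The two bonds at the migrating carbon show C5-C9 with a bond order of 0.43 at the transition state and C5-C3 with a bond order of 0.43. Around the ring I find C3-C1 with a bond order of 1.30 and C6-C2 with a bond order of 1.39. Beside them stand C9-C6 with a bond order of 1.32 and C2-C1 with a bond order of 1.45.

How far has each bond come? C5-C9 stands at 45% of its change in bond order. C5-C3 stands at 53% of its change in bond order. The two forming and breaking bonds have made 49% of their change in bond order on average. The blind forecast that the transition state would be central holds: this is a central transition state. The motion at the saddle point tells me one thing as well: of the stretching of the two forming and breaking bonds in the imaginary mode, C5-C9 makes up 51%.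

Charges next, atom by atom, each at both points. The acetyl carbon has a charge of 0.39 e on C5 at the reactant end of the path and a charge of 0.39 e on C5 at the transition state. The ring carbon it leaves has a charge of -0.01 e on C3 at the reactant end of the path and a charge of 0.01 e on C3 at the transition state. The ring carbon it reaches has a charge of -0.17 e on C9 at the reactant end of the path and a charge of -0.16 e on C9 at the transition state.

The lengths remain. I take the new bond from its finished state: the path ends on a C5-C9 distance of 1.54 Å at the product end of the path. The saddle point has a C5-C9 distance of 1.90 Å at the transition state. The forecast of 2.22 Å for C5-C9 turned out 0.32 Å too long. Now the bond that is lost. The path starts from a C5-C3 distance of 1.56 Å at the reactant end of the path. The optimised saddle point carries a C5-C3 distance of 1.91 Å at the transition state. The forecast of 2.15 Å for C5-C3 turned out 0.24 Å too long.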